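Begin with what sits around the reacting atoms in the drawing: `[C@@H]1([C@H:8](c2nc(no2)-c2ccc(cc2Cl)F)CCC1)Nc1cnc2c(cccc2)c1.O=C1c2ccccc2C(=O)[N:1]1[O:4]>>C1CC[C:8](c2onc(n2)-c2c(cc(F)cc2)Cl)[C@@H]1Nc1cc2ccccc2nc1.c1c2C([N:1](C(c2ccc1)=O)[OH:4])=O`. The substrate carries a five-membered carbon ring. A second five-membered ring, with two nitrogens and one oxygen, is bonded to it, and the other carbon of that second ring bears a phenyl ring with chlorine and fluorine on it. C8 is the carbon that joins the two five-membered rings. It bears H8, and one of its ring neighbours bears an amine nitrogen linked to a quinoline. On the other partner, the phthalimide oxyl, O4 sits on N1, and N1 stands between the two carbonyl groups. O4 has only that one bond as drawn.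

Comparing the two sides of the drawing, the C8-H8 bond breaks and the H8-O4 bond forms. Read left to right, the step is a hydrogen atom transfer to the phthalimide N-oxyl radical.

That leaves plain questions for the calculation. How far is H8 from C8 at the saddle point, and how far from O4? What does N1-O4 do, given that it is drawn as a single bond on both sides? How high is the barrier, and where does the step finish?

Take the hydrogen first. The optimised transition state has 1.19 Å for H8-O4 and 1.35 Å for C8-H8. For comparison, the substrate has C8-H8 measuring 1.09 Å at the path's start, and the hydroxy product has an H8-O4 separation of 0.98 Å at the end of the path.

The bond next to the incoming hydrogen also differs between the three structures, with N1-O4 measuring 1.25 Å at the path's reactant end, N1-O4 measuring 1.32 Å at the saddle point and N1-O4 measuring 1.37 Å at the product end of the path.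

Now for the energy, where gas-phase electronic energy is meant, measured from the partners' complex. Both energies and geometries rest on OrbMol v2 (a neural network potential). The potential aims to copy ωB97M-V/def2-TZVPD. A small network taught on like steps at the potential's target DFT level adjusted the electronic energies and left the geometries unchanged. For this hydrogen shift the computation shows an activation barrier of 31.0 kcal/mol. The balance of the whole step is a reaction energy that comes to 12.2 kcal/mol from start to end of the path, with the products together as one complex. The barrier starts from a single conformer and arrangement of the partners, and a lower one is not ruled out. The electronic energies hold no zero-point energy, and a hydrogen moves in this step.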